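The diene `Cl/[CH:9]=[CH:6]/[CH:8]=[CH2:1]` carries a chlorine on C9, at one end of its two double bonds; the opposite end, C1, is a methylene end with no substituent. The aldehyde `Clc1ccccc1[CH:3]=[O:2]` carries a chlorophenyl ring on its carbonyl carbon C3, with the ring chlorine on the ring carbon next to the point of attachment, and the carbonyl oxygen O2 bears no group. The two ends of the diene can meet the two ends of the carbonyl group in two ways. In the meta pairing C1-C3 and C9-O2 form, as drawn for the endo meta path: `Cl/[CH:9]=[CH:6]/[CH:8]=[CH2:1].Clc1ccccc1[CH:3]=[O:2]>>Clc1ccccc1[C@@H:3]1[CH2:1][CH:8]=[CH:6][C@H:9](Cl)[O:2]1`. In the ortho pairing C9-C3 and C1-O2 form, as drawn for the endo ortho path: `Cl/[CH:9]=[CH:6]/[CH:8]=[CH2:1].Clc1ccccc1[CH:3]=[O:2]>>Clc1ccccc1[C@@H:3]1[C@H:9](Cl)[CH:6]=[CH:8][CH2:1][O:2]1`. The meta pairing places the chlorine and O2 on the same carbon, C9, whereas the ortho pairing joins the aryl-bearing C3 directly to the chlorine-bearing C9. In both pairings a ring of six atoms closes, C3-O2 drops to a single bond, C1-C8 and C6-C9 drop to single bonds and C8-C6 rises to a double bond. Each pairing comes as an endo and an exo path, and their products differ in the configuration drawn at C3.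

The forecaster reasoned that the chlorine lone pair would push electron density toward C1. It reasoned that C1 would then be the more nucleophilic end of the diene and that C3 would be the electrophilic end of the carbonyl group. The forecaster expected that C3 would pair best with C1 and O2 with C9. It reasoned that chlorine and oxygen on the same carbon should give the meta pairing a second advantage. The forecaster judged that the ortho pairing would be electronically mismatched at the link between C3 and C9. The forecaster expected that both ortho barriers would lie above both meta barriers. It reasoned that the aryl group would put a penalty on the endo approach in both pairings and that this penalty would be larger in the ortho pairing. The forecaster expected that the exo meta path would have the lowest barrier, followed by the endo meta path and the exo ortho path, with the endo ortho path highest.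

The level is ωB97M-V/def2-TZVP//B3LYP-D3(BJ)/def2-SVP in the gas phase, the energies are given in electronic energy and a barrier is counted from the separated molecules, unless something else is named. The blind forecast that the barriers would rise in the order the exo meta path, the endo meta path, the exo ortho path and the endo ortho path does not hold: in rising order of the barrier in electronic energy above the separated molecules at ωB97M-V/def2-TZVP//B3LYP-D3(BJ)/def2-SVP in the gas phase: the endo meta path, 21.8 kcal/mol; the exo meta path, 24.3 kcal/mol; the endo ortho path, 25.8 kcal/mol; the exo ortho path, 27.2 kcal/mol.

Each of these barriers belongs to a transition state in which the reacting atoms form a ring of six atoms, and the shape of that transition state gives the path its endo or exo name. For the atoms and bonds at these saddle points, bond orders are Wiberg bond orders in the IAO basis and charges are IAO charges, at B3LYP-D3(BJ)/def2-SVP. The two bonds that form are the first thing to measure. The endo meta saddle point shows 2.02 Å for C1-C3 and 1.99 Å for C9-O2 at the transition state of the endo meta path. The exo ortho saddle point shows 2.18 Å for C9-C3 and 1.88 Å for C1-O2 at the transition state of the exo ortho path. On the endo ortho path the optimised structure has 2.23 Å for C9-C3 and 1.85 Å for C1-O2 at the transition state of the endo ortho path. The exo meta saddle point comes to 2.08 Å for C1-C3 and 1.96 Å for C9-O2 at the transition state of the exo meta path. The transition state is central in all four paths.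

Within the meta pairing, the endo meta path is favoured over the exo meta path, of the paths computed. The barrier in electronic energy above the separated molecules at ωB97M-V/def2-TZVP//B3LYP-D3(BJ)/def2-SVP in the gas phase of the endo meta path lies 2.5 kcal/mol below that of the exo meta path. Set beside the endo ortho path, the barrier in electronic energy above the separated molecules at ωB97M-V/def2-TZVP//B3LYP-D3(BJ)/def2-SVP in the gas phase of the endo meta path lies 4.0 kcal/mol below that of the endo ortho path. Set beside the exo ortho path, the barrier in electronic energy above the separated molecules at ωB97M-V/def2-TZVP//B3LYP-D3(BJ)/def2-SVP in the gas phase of the endo meta path lies 5.4 kcal/mol below that of the exo ortho path.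

The carbon that forms the new bond to C3 is C1 in the meta pairing and C9 in the ortho pairing. At the endo meta transition state the calculation finds a charge of -0.28 e on C1 at the transition state of the endo meta path beside a charge of 0.15 e on C3. At the endo ortho transition state it finds a charge of -0.18 e on C9 at the transition state of the endo ortho path beside a charge of 0.14 e on C3. O2 takes part in a new bond on all four paths. In rising order of the charge on O2 at the transition state: the endo meta path, -0.45 e, and the exo meta path, -0.44 e, about the same; the exo ortho path, -0.41 e, and the endo ortho path, -0.40 e, about the same. Does the charge on O2 go along with the barrier here?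

Among the four paths, in every pair that differs in both, the lower barrier in electronic energy above the separated molecules at ωB97M-V/def2-TZVP//B3LYP-D3(BJ)/def2-SVP in the gas phase goes with the more negative charge on O2 at the transition state; in two further pairs the barrier differs though that charge does not.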